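On the board we have `C[C:7]#[N+:1][CH2-:6]` and `N#CC[CH:9]=[CH2:4]`, and the bonds to make are carbon-carbon bonds between their ends. There are two ways to pair those ends. In one, C7-C9 forms and C6-C4 forms; in the other, C7-C4 forms and C6-C9 forms. C9-C4 drops to a single bond and C7-N1 drops from a triple to a double bond in either case. No atom leaves, and every atom of both molecules is still there in the product.

Let us read the labels. C7 carries the methyl group and is bound to N1; C6 is the methylene end on the other side of N1, with the formal negative charge, and N1 holds the formal positive charge. In the second molecule, C9 carries the cyanomethyl group and C4 is the bare methylene end of the double bond. Each molecule thus brings one substituted carbon, C7 and C9, and one unsubstituted carbon, C6 and C4. These give the two paths their names. Pairing C7 with C9 is the substituted carbon at substituted carbon path, drawn as `C[C:7]#[N+:1][CH2-:6].N#CC[CH:9]=[CH2:4]>>C[C:7]1=[N:1][CH2:6][CH2:4][C@@H:9]1CC#N`. Pairing C7 with C4 is the substituted carbon at unsubstituted carbon path, drawn as `C[C:7]#[N+:1][CH2-:6].N#CC[CH:9]=[CH2:4]>>C[C:7]1=[N:1][CH2:6][C@H:9](CC#N)[CH2:4]1`.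

Each path ends in a five-membered ring of one nitrogen and four carbons, `C[C:7]1=[N:1][CH2:6][CH2:4][C@@H:9]1CC#N` on one side and `C[C:7]1=[N:1][CH2:6][C@H:9](CC#N)[CH2:4]1` on the other. What tells the two apart on the drawing is where the cyanomethyl group lands. In the product of the first pairing, C9 is bound to C7 and C4; in the product of the second, it is bound to C6 and C4.

What do we want to know? How far have the new bonds come when each path reaches its transition state? Does one new bond run ahead of its partner? How high does each barrier stand, and how far apart do the two lie? What do the two products come to?

For the bonds, a word on the yardstick: the bond orders are of Wiberg's kind, in the IAO basis, at B3LYP-D3(BJ)/def2-SVP. We walk the pairing of C7 with C9 up to its saddle point. C7-C9 has covered 24% of the way to its product bond order at the transition state of the substituted carbon at substituted carbon path, and C6-C4 has covered 26% of the way to its product bond order. Now the same walk for the pairing of C7 with C4. C7-C4 has covered 24% of the way to its product bond order at the transition state of the substituted carbon at unsubstituted carbon path, and C6-C9 has covered 22% of the way to its product bond order.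

With both saddle points drawn, the heights come next. Unless something else is named, an energy here is an electronic energy at ωB97M-V/def2-TZVP on geometries from B3LYP-D3(BJ)/def2-SVP in the gas phase and a barrier is counted from the separated molecules. We write the two barriers side by side on the board: the barrier in electronic energy above the separated molecules at ωB97M-V/def2-TZVP//B3LYP-D3(BJ)/def2-SVP in the gas phase on the substituted carbon at substituted carbon path, 3.2 kcal/mol, and that on the substituted carbon at unsubstituted carbon path, 3.8 kcal/mol, are about the same. Can we put a number on the distance between them? The barrier in electronic energy above the separated molecules at ωB97M-V/def2-TZVP//B3LYP-D3(BJ)/def2-SVP in the gas phase of the substituted carbon at unsubstituted carbon path and that of the substituted carbon at substituted carbon path lie 0.6 kcal/mol apart, which counts as about the same. And can we name one path from this? The substituted carbon at substituted carbon path and the substituted carbon at unsubstituted carbon path lie too close to name a winner.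

Now the transition states themselves, one question at a time. In the pairing of C7 with C9, is one new bond out in front? At the transition state of the substituted carbon at substituted carbon path, C6-C4 and C7-C9 are about equally far along. And in the pairing of C7 with C4? At the transition state of the substituted carbon at unsubstituted carbon path, C7-C4 and C6-C9 are about equally far along. Where along the way do the saddle points stand? The transition state is early in both paths. And the overall share of bond change at those points? The two paths are about the same in the mean share of their change in bond order that the two forming bonds have made and the synchronicity, all at the transition state.

What differs is on the drawing. C7 meets C9 in one path and C4 in the other, and C6 takes the remaining carbon. The cyanomethyl group stands on the ring atom next to the methyl-bearing carbon in `CC1=NCC[C@@H]1CC#N`, and one ring atom removed from it in `CC1=NC[C@H](CC#N)C1`.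

Now the product side: the reaction energy in electronic energy between the separate, relaxed molecules of the two sides at ωB97M-V/def2-TZVP//B3LYP-D3(BJ)/def2-SVP in the gas phase on the substituted carbon at unsubstituted carbon path, -79.9 kcal/mol, is lower than that on the substituted carbon at substituted carbon path, -78.1 kcal/mol. Back to the saddle points for one closing look: the barrier in electronic energy above the separated molecules at B3LYP-D3(BJ)/def2-SVP in the gas phase on the substituted carbon at substituted carbon path, 0.1 kcal/mol, and that on the substituted carbon at unsubstituted carbon path, 1.0 kcal/mol, are about the same.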